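In the reactant `CCC(=O)[C:4](/[CH:5]=[N:9]/C)=[CH:1]/[O:7][SiH:8](C)C`, a silyl group sits on oxygen O7, a methyl group sits on nitrogen N9, and carbon C4 carries a propanoyl group; the product as drawn is `CCC(=O)/[C:4](=[CH:5]/[N:9](C)[SiH:8](C)C)[CH:1]=[O:7]`. The step drawn here, read from left to right, is a 1,5-shift of a silyl group from oxygen to nitrogen. The reactant is a silyl enol ether and an imine at once. C1 bears one hydrogen and O7, and it is doubly bonded to C4. C5 bears one hydrogen and is doubly bonded to N9. C4 joins these two arms and holds the ketone carbonyl carbon, whose ethyl group lies outside the reacting atoms. The atoms O7, C1, C4, C5 and N9 form an open chain of five, with silicon at the oxygen end and the methyl-bearing nitrogen at the other. Si8 carries one hydrogen and two methyl groups, and these three substituents stay on silicon throughout. Both molecules are neutral as drawn, and they are isomers. One bond forms and one breaks: N9-Si8 forms, and O7-Si8 breaks. In the same step, C1-O7 rises to a double bond, while N9-C5 and C4-C1 each drop to a single bond. The product is new in three places: C4 now bears a formyl group made of C1, its hydrogen and O7; a carbon-carbon double bond joins C4 to C5; and N9 now bears silicon, its methyl group and C5. Counted from the reactant at its lowest located minimum: electronic energies, gas phase, geometries from B3LYP-D3(BJ)/def2-SVP throughout. 2.0 kcal/mol at B3LYP-D3(BJ)/def2-SVP, 2.7 kcal/mol at B3LYP-D3(BJ)/def2-TZVP: this step's barrier moves by +0.7 kcal/mol between the two. Over 37 steps of the class, computed alike, that change has a median of +1.1 kcal/mol; its middle eight tenths run from +0.8 kcal/mol to +2.3 kcal/mol: this step lies under the lower end of that span. The barrier at B3LYP-D3(BJ)/def2-SVP with the class's median added came within 1.2 kcal/mol of the barrier at B3LYP-D3(BJ)/def2-TZVP in eight of ten or more of these steps: allow for as much on a next step of the class. Held against this step: the sum, 3.1 kcal/mol, lies 0.4 kcal/mol from the barrier at B3LYP-D3(BJ)/def2-TZVP, 2.7 kcal/mol: inside the allowance.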